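This case begins with what a blind forecaster had at its disposal: the structures, the bonds that change, the level and the medium. It had no number from the calculation, so every judgement in the first part of this discussion rests on the drawn molecules alone. The reaction as drawn is `O=[C:2]=[CH:3]Cl.CC(C(C)C)=[C:8]=[O:6]>>C/C(C(C)C)=[C:8]1\[C@H:3](Cl)[C:2](=O)[O:6]1`. As drawn, from left to right, this step is a [2+2] cycloaddition of two ketenes to a 4-alkylidene beta-lactone (the diketene type). Partner A is `O=[C:2]=[CH:3]Cl`, which bears C2 and C3, and partner B is `CC(=[C:8]=[O:6])C(C)C`, which bears O6 and C8.

The structures settle several things. C3 bears the chlorine and one hydrogen, and C2 is the central carbon of partner A. C8 is the central carbon of partner B, O6 is its oxygen, and the carbon attached to C8 bears a methyl and an isopropyl group. The drawn product holds a four-membered ring with an exocyclic double bond. Two bonds form: C3-C8 and C2-O6. C3-C2 drops to a single bond, and C8-O6 drops to a single bond.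

The forecaster reasoned that the two alkyl groups should make O6 a good nucleophile. It reasoned that the chlorine should make C2 strongly electrophilic. The forecaster concluded that the carbon-oxygen bond should be the shorter of the two new bonds at the transition state. It thought that the carbon-carbon bond should be the longer one because the chlorine on C3 and the groups near C8 should encumber both carbons. The forecaster guessed a length for each new bond. It argued that the chlorine should ease the barrier by activating C2. The forecaster judged that the alkyl groups should help O6 and add hindrance around C8. It balanced these effects to reach a single figure for the barrier. The forecaster concluded that the transition state should be central.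

The calculation can now be taken item by item, beginning with the geometry of the saddle point. The optimised structure has C3-C8 at 2.03 Å at the transition state. The forecast of 2.30 Å for C3-C8 is 0.27 Å longer than the calculated value. The carbon-oxygen contact stands with C2-O6 at 2.08 Å. The forecast of 1.90 Å for C2-O6 is 0.18 Å shorter than the calculated value. The product end of the path has C3-C8 at 1.51 Å at the product end of the path and C2-O6 at 1.38 Å.

The energies come next. What follows is electronic energy at ωB97M-V/def2-TZVP on geometries from B3LYP-D3(BJ)/def2-SVP in the gas phase wherever nothing else is named, with each barrier counted from the complex of the two partners. The climb to the saddle point comes out as a barrier of 23.5 kcal/mol in electronic energy above the complex of the two partners at ωB97M-V/def2-TZVP//B3LYP-D3(BJ)/def2-SVP in the gas phase. The blind forecast of 20.0 kcal/mol for the barrier in electronic energy above the complex of the two partners at ωB97M-V/def2-TZVP//B3LYP-D3(BJ)/def2-SVP in the gas phase lies 3.5 kcal/mol under the calculated value. Across the whole step, the calculation arrives at a reaction energy in electronic energy between the minima at the two ends of the path at ωB97M-V/def2-TZVP//B3LYP-D3(BJ)/def2-SVP in the gas phase that comes to -33.1 kcal/mol. The path has a single stage.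

For the frontier orbitals, the gap from the HOMO of partner A to the LUMO of partner B at B3LYP-D3(BJ)/def2-SVP, 5.8 eV, is larger than the gap from the HOMO of partner B to the LUMO of partner A at B3LYP-D3(BJ)/def2-SVP, 3.7 eV. Charges are IAO charges and bond orders are Wiberg bond orders in the IAO basis, at B3LYP-D3(BJ)/def2-SVP. Charge passes between the partners: partner A has given up 0.17 e of charge at the transition state, and partner B has taken up 0.17 e of charge at the transition state. On O6 the path runs from a charge of -0.31 e on O6 at the reactant end of the path to a charge of -0.42 e on O6 at the transition state. On C8 it runs from a charge of 0.40 e on C8 at the reactant end of the path to a charge of 0.31 e on C8 at the transition state.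

What remains is how far the bonds have come. The two new bonds stand at a bond order of 0.38 for C3-C8 and a bond order of 0.23 for C2-O6. The two drawn double bonds stand at a bond order of 1.33 for C3-C2 and a bond order of 1.51 for C8-O6. C3-C8 has covered 38% of the way to its product bond order, and C2-O6 has covered 22% of the way to its product bond order. On average the two forming bonds stand at 30% of their change in bond order, with a synchronicity of 0.74 at the transition state. At the transition state, C2-O6 is less advanced than C3-C8. As to the position of the saddle point along the path, the blind forecast that the transition state would be central does not hold: the transition state is early.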